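`[CH:3]#[N+:1][NH-:9].C1C[C:5](=[O:2])CCO1`

The bonds to be made, C3-O2 and N9-C5, and the multiple bonds to be reduced, C3-N1 and O2-C5, stand in this reaction: `[CH:3]#[N+:1][NH-:9].C1C[C:5](=[O:2])CCO1>>C1C[C:5]2(CCO1)[NH:9][N:1]=[CH:3][O:2]2`. The step drawn here, read from left to right, is a 1,3-dipolar cycloaddition of a nitrile imine to a carbonyl group.

One molecule, `[CH:3]#[N+:1][NH-:9]`, is a chain of three heavy atoms. C3 is its carbon end and bears one hydrogen; a triple bond joins it to N1, the central atom, which carries a formal positive charge and no hydrogen. N1 is singly bonded to N9, the nitrogen end, which bears one hydrogen and a formal negative charge. Neither end of the chain carries a substituent beyond that hydrogen.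

The other molecule, `C1C[C:5](=[O:2])CCO1`, is a six-membered ring of five carbons and one ring oxygen. C5 is the carbonyl carbon, double-bonded to O2, and two methylene groups separate it from the ring oxygen on each side. Neither the ring oxygen nor the four methylene groups appear among the bonds that change.

The two ends of the chain meet the two atoms of the carbonyl group. C3-O2 forms and N9-C5 forms, while C3-N1 drops to a double bond and O2-C5 drops to a single bond. No bond breaks as drawn. At the saddle point the reacting atoms form a ring of five atoms.

The product, `C1C[C:5]2(CCO1)[NH:9][N:1]=[CH:3][O:2]2`, holds a new five-membered ring of C3, N1, N9, C5 and O2. It shares C5 with the six-membered ring, and C5 now bears O2 and N9 beside its two ring carbons. C3 and N9 each still bear their hydrogen, and the product carries no formal charges.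

B3LYP-D3(BJ)/def2-SVP, gas phase, for energies, geometries and harmonic frequencies alike; in this class two molecules meet at the saddle point, and both barriers count from the separated molecules. Vibrations keep half a quantum each even at absolute zero: the zero-point energy; its change on the way to the saddle point goes into the barrier. A correction of +1.3 kcal/mol leads from 7.4 kcal/mol in electronic energy to 8.7 kcal/mol with zero-point energy. 39 reactions of the class are counted: their median correction is +1.4 kcal/mol, and four of five run from +0.8 kcal/mol to +1.9 kcal/mol. A margin of 0.6 kcal/mol around the electronic barrier plus 1.4 kcal/mol took in at least four in five of these reactions: keep it for a further reaction. Here: 8.8 kcal/mol by the sum, 8.7 kcal/mol by the calculation: 0.1 kcal/mol apart, inside the margin.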